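Begin with what is drawn, and only that. `CO[c:8]1o[cH:3][cH:2][cH:5]1` is a five-membered ring of one oxygen and four carbons. The two carbons joined to the ring oxygen are C3 and C8: C8 carries the methoxy group, and C3 carries a hydrogen. C5 stands next to C8, and C2 stands next to C3. `Fc1cccc([CH:4]=[O:6])c1` has its carbonyl group in C4 and O6, and C4 carries a hydrogen and a fluorophenyl ring.

What has to be known at the outset is how these two molecules can join. Both ring carbons beside the oxygen have to find a partner, and the carbonyl group offers two ends, which leaves two pairings. On the meta paths, C3-C4 and C8-O6 form, as in `CO[c:8]1o[cH:3][cH:2][cH:5]1.Fc1cccc([CH:4]=[O:6])c1>>CO[C@@:8]12O[C@@H:3]([CH:2]=[CH:5]1)[C@@H:4](c1cccc(F)c1)[O:6]2`. On the ortho paths, C8-C4 and C3-O6 form, as in `CO[c:8]1o[cH:3][cH:2][cH:5]1.Fc1cccc([CH:4]=[O:6])c1>>CO[C@:8]12O[C@H:3]([CH:2]=[CH:5]1)[O:6][C@@H:4]2c1cccc(F)c1`. Whichever pairing is taken, C4-O6 drops to a single bond, C3-C2 and C5-C8 drop to single bonds, and C2-C5 rises to a double bond. Each pairing then goes by two names. The meta products are `CO[C@]12C=C[C@H](O1)[C@@H](c1cccc(F)c1)O2` for endo and `CO[C@@]12C=C[C@@H](O1)[C@@H](c1cccc(F)c1)O2` for exo, and the ortho products are `CO[C@]12C=C[C@H](O[C@@H]1c1cccc(F)c1)O2` for endo and `CO[C@@]12C=C[C@@H](O[C@@H]1c1cccc(F)c1)O2` for exo. In all four cases the reacting atoms form a ring of six atoms at the transition state.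

That leaves three open questions. Does the choice of pairing change the barrier? Does endo against exo change it? And do the two new bonds keep pace with each other?

Nothing about these can be taken on trust, so the geometry comes next. How long are the new bonds on the endo meta path? The optimised structure has C3-C4 at 1.83 Å and C8-O6 at 2.08 Å at the transition state of the endo meta path. Distances leave the bonding open. For that a bond order is needed, and by bond order is meant the Wiberg bond order in the IAO basis, at B3LYP-D3(BJ)/def2-SVP. In these terms, C3-C4 has covered 67% of the way to its product bond order at the transition state of the endo meta path, and C8-O6 has covered 33% of the way to its product bond order.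

The exo meta path forms the same two bonds, but are its numbers the same? It shows C3-C4 at 1.84 Å and C8-O6 at 2.06 Å at the transition state of the exo meta path. In bond order, C3-C4 has covered 66% of the way to its product bond order, and C8-O6 has covered 34% of the way to its product bond order.

Now for the other pairing. The endo ortho path has C8-C4 at 1.96 Å and C3-O6 at 1.91 Å at the transition state of the endo ortho path. Its bond orders give this: C8-C4 has covered 57% of the way to its product bond order, and C3-O6 has covered 48% of the way to its product bond order. The exo ortho path has C8-C4 at 2.01 Å and C3-O6 at 1.84 Å at the transition state of the exo ortho path. Here, C8-C4 has covered 55% of the way to its product bond order, and C3-O6 has covered 53% of the way to its product bond order.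

How high does each transition state stand? Unless something else is named, barriers are counted from the separated molecules and given in electronic energy, in the gas phase, at ωB97M-V/def2-TZVP//B3LYP-D3(BJ)/def2-SVP. Side by side, in rising order of the barrier in electronic energy above the separated molecules at ωB97M-V/def2-TZVP//B3LYP-D3(BJ)/def2-SVP in the gas phase: the endo meta path, 14.6 kcal/mol; the exo meta path, 16.0 kcal/mol; the endo ortho path, 24.2 kcal/mol, and the exo ortho path, 25.0 kcal/mol, about the same.

What of endo against exo within the meta pair? In the calculation, the barrier in electronic energy above the separated molecules at ωB97M-V/def2-TZVP//B3LYP-D3(BJ)/def2-SVP in the gas phase of the exo meta path lies 1.4 kcal/mol above that of the endo meta path. The endo meta path is favoured over the exo meta path, of the paths computed. And across the two pairings? Here, the barrier in electronic energy above the separated molecules at ωB97M-V/def2-TZVP//B3LYP-D3(BJ)/def2-SVP in the gas phase of the endo ortho path lies 9.6 kcal/mol above that of the endo meta path.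

Which of the two new bonds has come further on each path? On the meta side, C3-C4 is further along than C8-O6 at the transition state of the endo meta path, and at the transition state of the exo meta path, C3-C4 is further along than C8-O6. On the ortho side, at the transition state of the exo ortho path, C8-C4 and C3-O6 are about equally far along. And where on its path does each saddle point stand? The computed answer is that the transition state is central in all four paths.

One thing remains to be checked: how do the four products stand against the two starting molecules? For the four paths, in rising order of the reaction energy in electronic energy between the separate, relaxed molecules of the two sides at ωB97M-V/def2-TZVP//B3LYP-D3(BJ)/def2-SVP in the gas phase: the endo meta path, -4.2 kcal/mol, and the exo meta path, -3.9 kcal/mol, about the same; the endo ortho path, -0.4 kcal/mol; the exo ortho path, 0.9 kcal/mol.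

Does the reaction energy go along with the barrier here?

Among the four paths, in every pair that differs in both, the lower barrier in electronic energy above the separated molecules at ωB97M-V/def2-TZVP//B3LYP-D3(BJ)/def2-SVP in the gas phase goes with the lower reaction energy between the separate, relaxed molecules of the two sides; in one further pair the barrier differs though the reaction energy does not.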